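The carbons whose bonds change carry their labels in the reaction as drawn: `c1cc([C:1]2=[CH:6][CH2:7][CH:11]=[CH:8][CH2:3]2)ccn1>>c1cc(-[c:1]2[cH:3][cH:8][cH:11][cH:7][cH:6]2)ccn1.[H][H]`. The step drawn here, read from left to right, is a loss of dihydrogen from a cyclohexa-1,4-diene to an arene. One bond forms, H3-H7, and two break, C3-H3 and C7-H7. The reactant `[CH:11]1=[CH:8][CH2:3][C:1](c2ccncc2)=[CH:6][CH2:7]1` contains a six-membered carbon ring, read round as C1, C6, C7, C11, C8, C3 and back to C1. Its two ring double bonds as drawn are C6-C1 and C8-C11. C3 and C7 are the two saturated ring atoms, and each bears two hydrogens: H3 is one of the pair on C3, and H7 is one of the pair on C7. These two carbons stand opposite each other in the ring, with C1 and C6 on one path between them and C8 and C11 on the other. C1 carries the one substituent of the ring, a pyridine ring bound through the carbon opposite its nitrogen. C6, C8 and C11 each bear one hydrogen. C3 is a direct neighbour of the substituted carbon, and C7 is a direct neighbour of C6. The equation holds no further reagent, and H3 and H7 leave as one molecule, `[H][H]`. Around the ring, C3-C8, C3-C1, C11-C7 and C7-C6 are single bonds in the diene, and each gains double-bond character. C8-C11 and C6-C1 are drawn as double bonds in the diene and as arene ring bonds in the product. All six ring carbons take part in a listed bond change, and the listed changes touch no bond of the pyridine ring. The product `[cH:11]1[cH:8][cH:3][c:1](-c2ccncc2)[cH:6][cH:7]1` holds a new arene ring made of the same six carbons, in which C3 and C7 each bear one hydrogen and C1 bears the pyridine ring. Counted from the reactant at its lowest located minimum; in this class one molecule passes through the saddle point; all at B3LYP-D3(BJ)/def2-SVP, geometries and harmonic frequencies too, as an ideal gas at 298.15 K and 1 atm. The Gibbs free energy of activation is the electronic barrier plus the changes in zero-point energy and thermal enthalpy, plus the entropy term, which is minus the temperature times the change in entropy. This reaction's barrier: 46.2 kcal/mol in electronic energy, 42.3 kcal/mol in free energy; the correction is -3.9 kcal/mol. In the 74 reactions counted for this class the median correction is -4.0 kcal/mol, four in five from -4.3 kcal/mol to -3.5 kcal/mol; here it lies inside that range. For a further reaction of the class: its electronic barrier less 4.0 kcal/mol, margin 0.5 kcal/mol: enough in at least four of five counted reactions. Here: 46.2 kcal/mol less 4.0 kcal/mol leaves 42.2 kcal/mol, against 42.3 kcal/mol computed: 0.1 kcal/mol apart, inside the margin.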